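How close can a forecast made from the bare structures come to this transition state and its barrier?

Begin with what the forecaster could see, and what it could not. It could see the structures, the bonds that change, the level of theory, the medium and the question asked. It saw no number from the calculation. The reaction as drawn is `[N-:9]=[N+:8]=[O:7].C[C:2](C)=[CH:1]C1CCCC1>>C[C:2]1(C)[O:7][N:8]=[N:9][C@H:1]1C1CCCC1`. As drawn, from left to right, this step is a 1,3-dipolar cycloaddition of nitrous oxide to an alkene. Partner A is `[N-:9]=[N+:8]=[O:7]`, which bears O7, N8 and N9, and partner B is `C[C:2](C)=[CH:1]C1CCCC1`, which bears C1 and C2.

Read the drawing slowly. Partner B has a double bond between C2 and C1. C2 carries two methyl groups, and C1 carries one hydrogen and a cyclopentyl ring. In the product O7 is bound to C2 and N9 is bound to C1, so a ring of five atoms closes, made of O7, N8, N9, C1 and C2. The bonds O7-C2 and N9-C1 are new, and C2-C1 and O7-N8 each drop to a single bond.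

Here is how the forecaster went on from that drawing. The forecaster judged partner A to be a reluctant dipole with frontier orbitals at awkward energies. It reasoned that the filled orbital of the double bond would drive the interaction, and that this orbital would have its larger lobe on C1. The forecaster expected N9 to engage the accessible C1 first, at a distance typical of a forming bond. The forecaster reasoned that the more electronegative O7 would bond later to the tertiary C2. The two methyl groups on C2 were expected to push O7-C2 still further out. The forecaster thought that the electron-rich alkene should ease the barrier somewhat, but that the sluggishness of partner A and the methyl groups on C2 would keep it up. The forecaster reasoned that the balance of barrier and reaction energy should make the transition state central.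

Now we can turn to the calculation. The path runs in one stage.

Let us look at the saddle point itself, beginning with the two new contacts. The optimised structure has an O7-C2 distance of 2.14 Å at the transition state. The forecast of 2.45 Å for O7-C2 was 0.31 Å too long. The other new contact appears there as an N9-C1 distance of 2.03 Å. The forecast of 2.05 Å for N9-C1 was 0.02 Å too long, which counts as a hit. For comparison, the finished ring has an O7-C2 distance of 1.46 Å at the product end of the path and an N9-C1 distance of 1.48 Å.

Distances are one measure, and electron sharing is another. A word on terms: the bond orders are of Wiberg's kind, in the IAO basis and the charges are IAO charges, at B3LYP-D3(BJ)/def2-SVP. The bond order of N9-C1 at the transition state, 0.43, is larger than that of O7-C2, 0.29. The three bonds of the old frameworks stand at that point with a bond order of 1.43 for C2-C1 at the transition state, a bond order of 1.39 for O7-N8 and a bond order of 2.08 for N9-N8.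

How far have the new bonds come? O7-C2 stands at 32% of its change in bond order, and N9-C1 stands at 44% of its change in bond order. On average the two forming bonds stand at 38% of their change in bond order, and the calculation adds a synchronicity of 0.84 at the transition state. The blind forecast that the transition state would be central does not hold: the transition state is early.

That leaves the energies. For these, here the level is ωB97M-V/def2-TZVP//B3LYP-D3(BJ)/def2-SVP in the gas phase, energies are told in electronic energy and a barrier is measured from the complex of the two partners, save where something else is named. The step as a whole carries a -12.1 kcal/mol reaction energy at ωB97M-V/def2-TZVP//B3LYP-D3(BJ)/def2-SVP in the gas phase, in electronic energy, between the minima at the two ends of the path.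

The climb can be split into what each partner pays to take its shape at the saddle point and what the two partners then give back to each other. The 34.5 kcal/mol of electronic energy to distort partner A, the 10.3 kcal/mol of electronic energy to distort partner B and the electronic interaction energy of -22.9 kcal/mol between them add up to the barrier of 21.9 kcal/mol in electronic energy above the separated molecules at B3LYP-D3(BJ)/def2-SVP in the gas phase.

The climb from the complex comes out as a 31.2 kcal/mol barrier at ωB97M-V/def2-TZVP//B3LYP-D3(BJ)/def2-SVP in the gas phase, in electronic energy, above the complex of the two partners. The blind forecast of 26.0 kcal/mol for the barrier in electronic energy above the complex of the two partners at ωB97M-V/def2-TZVP//B3LYP-D3(BJ)/def2-SVP in the gas phase was 5.2 kcal/mol too low.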